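Two molecules, one fork. I start from `O=[C:2]=[CH:8]F` and `C1CO[CH:9]=[CH:1]C1`. In one of them C2 carries the oxygen and is doubly bonded to C8, and C8 carries the fluorine. The other is a six-membered ring with one oxygen in it. C9 is the ring carbon bonded to that oxygen. C1 is its doubly bonded neighbour.

Both paths close a four-membered ring from C2, C8, C1 and C9. What differs is the pairing. On path 1, C8-C9 forms and C2-C1 forms, which gives `O=[C:2]1[C@H:1]2CCCO[C@H:9]2[C@H:8]1F`. On path 2, C8-C1 forms and C2-C9 forms, which gives `O=[C:2]1[C@H:8](F)[C@H:1]2CCCO[C@@H:9]12`. In the product of path 1 the carbon with the fluorine is bonded to the carbon next to the ring oxygen. In the product of path 2 the carbonyl carbon takes that place. On both paths the drawn double bond between C8 and C2 drops to a single bond. The drawn double bond between C1 and C9 drops to a single bond too.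

I write down my questions before I look at any number. Which of the two new bonds has come further at each saddle point? How far along is each saddle point? How high is each barrier? What goes with the barrier?

Path 1, geometry. I look at the two closing distances, and C2-C1 at the transition state of path 1, 1.93 Å, is shorter than C8-C9, 2.76 Å. Lengths alone do not tell me progress. I need bond orders, and the bond orders are of Wiberg's kind, in the IAO basis, at B3LYP-D3(BJ)/def2-SVP. By that count, at the transition state of path 1, C2-C1 is further along than C8-C9. Now the average over both bonds: the two forming bonds have made 28% of their change in bond order on average at the transition state of path 1. On its place along the path, the transition state of path 1 is early. The optimised structure has a synchronicity of 0.33 at the transition state of path 1.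

Path 2, same questions, same sequence. For the distances, C2-C9 at the transition state of path 2, 1.66 Å, is shorter than C8-C1, 2.45 Å. The bond from the carbonyl carbon C2 is again the one to watch, and at the transition state of path 2, C8-C1 is less advanced than C2-C9. Averaged again, the two forming bonds have made 55% of their change in bond order on average at the transition state of path 2. On its place along the path, the transition state of path 2 is central. This saddle point comes with a synchronicity of 0.63 at the transition state of path 2.

Geometry done. Now I need energies, and I fix the convention once: what follows is electronic energy at ωB97M-V/def2-TZVP on geometries from B3LYP-D3(BJ)/def2-SVP in the gas phase wherever nothing else is named, with each barrier counted from the separated molecules. Both paths share the same starting pair, so they share one zero. In the calculation, from path 1 to path 2 the barrier in electronic energy above the separated molecules at ωB97M-V/def2-TZVP//B3LYP-D3(BJ)/def2-SVP in the gas phase goes up by 16.1 kcal/mol, from 3.5 kcal/mol to 19.6 kcal/mol. That gives the verdict: path 1 is favoured over path 2, of the paths computed.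

I check the product side as well. Computed for the two ring products, the reaction energy in electronic energy between the separate, relaxed molecules of the two sides at ωB97M-V/def2-TZVP//B3LYP-D3(BJ)/def2-SVP in the gas phase on path 2, -35.1 kcal/mol, is higher than that on path 1, -37.6 kcal/mol.

Now I set the two saddle points side by side, one question at a time. How evenly do the two new bonds move? Here the synchronicity at the transition state of path 2, 0.63, is larger than that at the transition state of path 1, 0.33. How much bond making has happened by the top? Here the mean share of their change in bond order that the two forming bonds have made at the transition state of path 1, 28%, is smaller than that at the transition state of path 2, 55%.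

One check on the method. I take the barriers at the level of the geometries themselves, and the barrier in electronic energy above the separated molecules at B3LYP-D3(BJ)/def2-SVP in the gas phase on path 1, -1.1 kcal/mol, is lower than that on path 2, 13.3 kcal/mol.

Does the mean progress of the forming bonds go along with the barrier here?

In this pair the lower barrier in electronic energy above the separated molecules at ωB97M-V/def2-TZVP//B3LYP-D3(BJ)/def2-SVP in the gas phase goes with the smaller mean share of their change in bond order that the two forming bonds have made at the transition state.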